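We begin at the single bond that joins the aromatic rings, the axis about which everything on this board turns. Here is `OC[CH2:7][c:6]1c(Nn2nnc3ccccc32)nc2ccc(Cl)[cH:1][c:4]2[c:10]1-[c:2]1[cH:5]ccc[c:9]1[Cl:3]`, case A, where the axis is C10-C2, and here is `COc1ccccc1N1CCN([CH2:17][c:18]2cc[cH:11][n:15]2-[c:16]2[c:12](Cl)cc(Cl)c[cH:13]2)CC1`, case B, where the axis is N15-C16. Each shows a turn about the bond linking two aromatic rings, by way of the flat form. In both drawings a chlorinated benzene ring hangs on the axis, and its partner ring carries a side chain that starts with a methylene group. The neural network potential OrbMol v2 provided both geometries and energies. What differs at the axis is the partner ring and the atom it offers: in case A, C10 is a carbon of a quinoline, while in case B, N15 is the nitrogen of a pyrrole. The molecules differ in more than the groups beside the axis. Further out, case A carries a benzotriazole on an amino nitrogen, and case B carries a piperazine with a methoxyphenyl group.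

We take the first drawing and mark the flanking atoms on the board. Around C10-C2 of case A, C9 bears a chlorine, C5 bears a hydrogen, C6 bears a methylene carbon and C4 belongs to a fused ring. Now we swing one ring through the plane of the other. Which atoms come face to face? At the top C6 of case A faces C5 and C4 faces C9. We sketch the ring planes next. At the outset the angle between the two ring planes of case A is about 85°, at the top 8°, at the finish about 80°. Then we read off the torsion. At the top the torsion C6-C10-C2-C9 of case A comes to 179°. Each edge of the passing rings gets its own line. At the top, where C6 of case A meets C5, H7···H5 is down to 1.85 Å. On the edge where C4 of case A faces C9, the closest contact at the top is H1···Cl3 at 2.52 Å. The hinge itself deserves a look as well. At the outset C10-C2 of case A is 1.49 Å, at the top 1.51 Å, at the finish 1.49 Å. The angle C10-C2-C5 of case A is 120° at the outset, 116° at the top and 121° at the finish.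

Now we put energies on the board. Barriers count from the starting minimum, in gas-phase electronic energy. Climbing the path, we reach a saddle point 43.8 kcal/mol above the start for case A. One starting conformer of each molecule was followed. The end of case A lies at 0.3 kcal/mol against the start, which counts as level. The potential imitates ωB97M-V in def2-TZVPD.

We turn to the second drawing and read the same places around its axis. Next to the axis of case B, C12 bears a chlorine, C13 bears a hydrogen, C18 bears a methylene carbon and C11 bears a hydrogen. Which atoms slip past each other this time? Going through the plane brings C18 of case B past C13 and C11 past C12. We track the ring planes again. The angle between the two ring planes of case B goes from about 75° at the outset to 2° at the top and to about 75° at the finish. One contact is worth writing down. Where C18 of case B passes C13, H17···H13 closes to 1.93 Å at the top. On the same energy scale we write a 14.8 kcal/mol barrier for case B. End minus start of case B is 0.4 kcal/mol, too little to call one the lower. One saddle point was computed in each molecule, and others may exist. We now set the climbs side by side, the carbon-carbon axis on the quinoline against the nitrogen-carbon axis on the pyrrole. Case B passes over a barrier 29.0 kcal/mol lower than that of case A.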